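The two partners are `N[CH:3]=[O:6]` and `N/[CH:4]=[CH:1]/[OH:8]`, and the product is `N[CH:3]([OH:6])[CH:4](N)[CH:1]=[O:8]`. In the first partner the carbonyl carbon C3 carries an amino group and is doubly bonded to O6. In the second partner C4 carries an amino group and is doubly bonded to C1, and C1 carries the hydroxyl group made of O8 and H8. Three bonds change as drawn. C3-C4 forms, O6-H8 forms, and O8-H8 breaks. Around them C1-C4 drops to a single bond, C1-O8 rises to a double bond, and C3-O6 drops to a single bond. The reacting atoms C3, O6, H8, O8, C1 and C4 make up a ring of six atoms in the transition state.

From the structures one would expect a single cyclic passage with no intermediate. The forecaster reasoned that the hydrogen is handed to the very oxygen that should become basic as the carbon-carbon bond develops. The forecaster argued that the amino group on C4 pushes electrons into the double bond, so the carbon-carbon bond should develop before the hydroxyl hydrogen leaves its oxygen. The forecaster thought that the hydrogen transfer between the two oxygens would be easy once negative charge had gathered on O6. The forecaster judged the product to be only slightly below the reactants, so the transition state should sit midway along the path. For the barrier, the forecaster held that the amide nitrogen should weaken the electrophile, and it reasoned that the push from the amino-substituted double bond would compensate.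

Two conventions come before the numbers. For the energies, what follows is electronic energy at B3LYP-D3(BJ)/def2-SVP in the gas phase wherever nothing else is named, with each barrier counted from the complex of the two partners. For the bonds, the bond orders are of Wiberg's kind, in the IAO basis.

The path is followed from the reactant end, with attention on where H8 stands between its two oxygens and on the separation of the two carbons. 4% into the stretch of the path in which the bonds change, the electronic energy at B3LYP-D3(BJ)/def2-SVP in the gas phase stands at 7.0 kcal/mol above the complex of the two partners; C3-C4 is 2.55 Å long (bond order 0.05), O6-H8 is 1.61 Å long (0.14), O8-H8 is 0.99 Å long (0.72).

How high is the top of the path? The calculation gives a barrier of 23.2 kcal/mol in electronic energy above the complex of the two partners at B3LYP-D3(BJ)/def2-SVP in the gas phase. On the same geometries, the calculation gives a barrier of 27.3 kcal/mol in electronic energy above the complex of the two partners at ωB97M-V/def2-TZVP//B3LYP-D3(BJ)/def2-SVP in the gas phase. As to the height, the blind forecast of 22.0 kcal/mol for the barrier in electronic energy above the complex of the two partners at B3LYP-D3(BJ)/def2-SVP in the gas phase came out 1.2 kcal/mol too low, which counts as a hit.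

Where on the path does this top lie? In the calculation, the transition state comes at 46% of the stretch of the path in which the bonds change. On its position, the blind forecast that the transition state would be central holds: judged by how far the bond changes have come, the transition state is central.

Beyond the top, the thing to look at is again the place of H8 and the distance between C3 and C4. 76% into the stretch of the path in which the bonds change, the electronic energy at B3LYP-D3(BJ)/def2-SVP in the gas phase stands at 17.6 kcal/mol above the complex of the two partners; C3-C4 is 1.89 Å long (bond order 0.64), O6-H8 is 0.99 Å long (0.73), O8-H8 is 1.64 Å long (0.13).

What remains is how the changes are spread over the path. For the two bonds to hydrogen, along the path O8-H8 and O6-H8 change together. On the sequence of carbon-carbon bond and hydrogen release, the blind forecast that C3-C4 would change before O8-H8 along the path stays open: the calculation does not settle it. On the number of stages, the forecast that the path would run in one stage holds: along the path the bonds change in one stage.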